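`C[C:5](C)=[S+:7][O-:6].Fc1c(F)c(F)c([C:9]#[CH:8])c(F)c1F`

Two bonds have to be made in this step, C5-C8 and O6-C9, and as drawn none has to be broken outright: `C[C:5](C)=[S+:7][O-:6].Fc1c(F)c(F)c([C:9]#[CH:8])c(F)c1F>>C[C:5]1(C)[S:7][O:6][C:9](c2c(F)c(F)c(F)c(F)c2F)=[CH:8]1`. As drawn, from left to right, this step is a 1,3-dipolar cycloaddition of a sulfine (a thiocarbonyl oxide) to an alkyne.

Take the left-hand partner, `C[C:5](C)=[S+:7][O-:6]`, atom by atom. Its reacting chain runs C5, S7, O6. C5 is a carbon joined to S7 by a double bond; it carries two methyl groups and no hydrogen. S7 bears the formal positive charge and O6 the formal negative charge. O6 is a terminal oxygen, bonded to S7 alone.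

The other partner, `[CH:8]#[C:9]c1c(F)c(F)c(F)c(F)c1F`, brings a carbon-carbon triple bond between C8 and C9. C8 is the terminal carbon of the alkyne and carries one hydrogen. C9 carries a benzene ring, and the five other free positions of that ring each hold a fluorine atom. The two alkyne carbons are therefore quite different as drawn: a hydrogen on one, a fluorinated ring on the other.

Now the pairing. The carbon end of the chain, C5, bonds to C8, the carbon with the hydrogen. The oxygen end of the chain, O6, bonds to C9, the carbon with the fluorinated ring. The new carbon-carbon bond thus joins the carbon with the two methyl groups to the carbon with the hydrogen, and the new carbon-oxygen bond joins the terminal oxygen to the carbon with the ring.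

The product is `C[C:5]1(C)[CH:8]=[C:9](c2c(F)c(F)c(F)c(F)c2F)[O:6][S:7]1`, with a five-membered ring running C5, S7, O6, C9, C8 and back to C5. In it, C5-S7 drops to a single bond, and C8-C9 goes from a triple bond to a double bond. S7 and O6 are drawn with a single bond on both sides of the arrow, and the formal charges on them are gone from the product. C5 ends up with four single bonds: to its two methyl groups, to S7 and to C8. C8 keeps its hydrogen, and C9 keeps its fluorinated ring.

At the saddle point, the reacting atoms C5, S7, O6, C9 and C8 form a ring of five atoms.

How far a bond has come means the share that it has made of its change in Wiberg bond order between the path's two ends; energies are electronic, at B3LYP-D3(BJ)/def2-SVP, in the gas phase, counted from the complex of the two partners. 22.4 kcal/mol is the barrier, -46.5 kcal/mol the reaction energy. The saddle point has C5-C8 at 2.04 Å (bond order 0.44) and O6-C9 at 2.46 Å (bond order 0.19). There the two forming bonds have come 31% of their way on the mean; in its class, 405 steps computed alike, the median is 30% and eight of ten lie between 28% and 31%: this step lies at the upper edge of that span, within a point of its end. Cut in two at their median reaction energy, -57.5 kcal/mol, these steps stand so: the more downhill half has its saddle points at a median of 29%, the other half at 30%: within a point of each other: in this class the two halves do not part; this step is of the less downhill half. Three classes, computed alike and ordered by their median reaction energies, each with that median and, behind it, the median of how far the bonds have come at its saddle points: this step's class, 405 steps: -57.5 kcal/mol, 30%; a hetero-Diels-Alder reaction of a diene with a heterodienophile, 614 steps: -15.4 kcal/mol, 43%; a [1,7]-sigmatropic hydrogen shift, 67 steps: -3.7 kcal/mol, 49%. A next step of this step's class has 2 points to allow for around the class's median: eight of ten or more of its steps keep within that. A basis as small as def2-SVP describes oxidised sulfur poorly. With the geometries unchanged, a better level, ωB97M-V/def2-TZVP, gives this step a barrier of 30.1 kcal/mol and a reaction energy of -39.3 kcal/mol. At ωB97M-V/def2-TZVP the median reaction energy for this step's class would be about -50 kcal/mol in place of -57.5 kcal/mol.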